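`C[C@@H:9]1[C:4](=O)[O:2][CH2:6]1`

Two bonds have to break, C9-C6 and O2-C4, and two gain double-bond character, C9-C4 and C6-O2, in the reaction `C[C@@H:9]1[C:4](=O)[O:2][CH2:6]1>>C[CH:9]=[C:4]=O.[O:2]=[CH2:6]`. The steps of one class all share one pattern of changing bonds between the same elements; in this step a carbon-carbon bond breaks, a carbon-oxygen bond breaks, a carbon-carbon single bond becomes a double bond and a carbon-oxygen single bond becomes a double bond; the members are steps that start from one molecule, taken from two public data sets and computed anew. In the steps of one class the same bonds change and the same ones share an atom; the members have at most 9 non-hydrogen atoms. The reactant `C[C@H:9]1[CH2:6][O:2][C:4]1=O` is a beta-lactone, a four-membered ring made up of C9, C4, O2 and C6. C4 is the carbonyl carbon of the lactone: it carries a doubly bonded oxygen outside the ring and has single bonds to C9 and to the ring oxygen O2. O2 links C4 to C6, a methylene carbon. C9 stands between C6 and C4 and is a stereocentre, bearing one hydrogen and the methyl group. C9-C6 and O2-C4 are opposite bonds of the ring, and cutting them leaves the pair C9 and C4 and the pair O2 and C6. At the transition state, the reacting atoms form a ring of four atoms. Two molecules leave the step. One is the methylketene `C[CH:9]=[C:4]=O`, in which C9 is a stereocentre no longer and has a double bond to C4, and C4 now bears two double bonds, one to C9 and one to its oxygen. The other is formaldehyde, `[CH2:6]=[O:2]`, with O2 as the doubly bonded oxygen of the methylene carbon C6. The two barriers told here count from the minimum at the reactant end of the path; in this class one molecule passes through the saddle point; all at B3LYP-D3(BJ)/def2-SVP, geometries and harmonic frequencies too, as an ideal gas at 298.15 K and 1 atm. Zero-point energy, thermal enthalpy and entropy all change on the way up; the first two changes, and minus the temperature times the third, make the electronic barrier a free energy of activation. In free energy the barrier of this step reads 52.0 kcal/mol, in electronic energy 56.5 kcal/mol: they differ by the correction, -4.5 kcal/mol. -1.5 kcal/mol is the entropy term by itself: translation and nearly all rotation of the single molecule carry through to the saddle point unchanged. 90 of this class's steps give a median correction of -3.5 kcal/mol; their middle four fifths span -4.6 kcal/mol to -2.7 kcal/mol; the step told here lies inside that range. An estimate for a further step of the class: its electronic barrier with 3.5 kcal/mol taken off, give or take 1.1 kcal/mol; at least four counted steps in five bear that out. Tried on this step: 56.5 kcal/mol with 3.5 kcal/mol taken off comes to 53.0 kcal/mol; the calculation gives 52.0 kcal/mol: 1.0 kcal/mol off, inside the margin.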